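`Cl[C:6]([CH:4]=[CH2:8])=[CH2:5].O=C1OCC[C:3]1=[CH2:9]`

Two carbon-carbon bonds have to be made, C8-C9 and C5-C3, and no bond breaks outright. Among the bonds already present, four change their drawn order: C8-C4 drops to a single bond, C6-C5 drops to a single bond, C9-C3 drops to a single bond, and C4-C6 rises to a double bond. The whole change is written `Cl[C:6]([CH:4]=[CH2:8])=[CH2:5].O=C1OCC[C:3]1=[CH2:9]>>O=C1OCC[C@@:3]12[CH2:5][C:6](Cl)=[CH:4][CH2:8][CH2:9]2`.

The four-carbon partner is the open-chain diene `C=CC(=C)Cl`, labelled `Cl[C:6]([CH:4]=[CH2:8])=[CH2:5]`. Its chain runs C5, C6, C4, C8. The two ends, C5 and C8, are methylene carbons with no substituent; C4 carries one hydrogen; and C6, an inner carbon, carries the chlorine atom, the one substituent on the chain. The other partner, `C=C1CCOC1=O`, labelled `O=C1OCC[C:3]1=[CH2:9]`, is a lactone: a five-membered ring of the carbonyl carbon, the ring oxygen, two methylene carbons and C3. C3 is the ring atom next to the carbonyl carbon, and it carries the exocyclic methylene C9. So one end of this alkene, C9, has two hydrogens, and the other end, C3, has two ring neighbours: the carbonyl carbon on one side and a ring methylene on the other.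

The product is `O=C1OCC[C@@:3]12[CH2:5][C:6](Cl)=[CH:4][CH2:8][CH2:9]2`. C3 is now a spiro centre, shared by the intact lactone and a new six-membered ring of C3, C5, C6, C4, C8 and C9. The carbonyl carbon remains attached to C3, and the ring oxygen and the two ring methylenes of the lactone are as they were. The chlorine remains on C6, now a carbon of the one double bond in the new ring, and C4 still has its hydrogen. C5 is a methylene between C3 and C6, so one ring atom separates the carbon that bears the carbonyl group from the carbon that bears the chlorine. C8 and C9 are adjacent methylenes that link C4 to C3.

39 reactions that we have computed ourselves make up a card of this reaction's class: each, as drawn, a Diels-Alder reaction, each with a path that joins its two ends; all of them are computed here along the path that puts the dienophile's carbonyl, cyano or nitro group exo (away from the diene's inner carbons) and places the carbon that bears it 1,3 to the diene's substituted carbon on the new ring, and pair a 2-substituted open-chain diene with a 1,1-disubstituted alkene. Energies are electronic energies at ωB97M-V/def2-TZVP//B3LYP-D3(BJ)/def2-SVP in the gas phase; a barrier counts from the separated molecules. The card's median barrier is 17.6 kcal/mol, and eight of ten of its barriers lie between 15.8 kcal/mol and 18.5 kcal/mol. The card's test on itself: each member is left out in turn and given the median of the others; the mean absolute error is 1.0 kcal/mol, and 90% of the estimates lie within two kcal/mol. Made without this reaction, the estimate is 17.6 kcal/mol. The barrier from the calculation itself is 16.6 kcal/mol. That lies inside the span of the card's middle eight tenths. The estimate came out 1.0 kcal/mol too high, a miss about as large as the card's mean error of 1.0 kcal/mol. At the saddle point, for C8-C9 the card's middle eight tenths run from 1.99 Å to 2.11 Å, the card's estimate is 2.05 Å, the calculated length 2.11 Å; for C5-C3 the card's middle eight tenths run from 2.45 Å to 2.64 Å, the card's estimate is 2.55 Å, the calculated length 2.46 Å. Judged by how far the bond changes have come, the transition state is early.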